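`C[C@@H:3](O)[C:6](N)=[C:2]=O`

A: Look at C3-H3, the bond that I propose to break in `C[C@@H:3]([OH:5])[C:6](N)=[C:2]=O`. C3 is the carbon that bears the methyl group, the hydroxyl oxygen O5 and this hydrogen, and its fourth bond is to C6. C6 carries the amino group and is doubly bonded to C2. C2 is the ketene carbon, doubly bonded in turn to its own oxygen. What I have in mind is a hydrogen shift between the two outer carbons of that three-carbon unit.

B: In that drawing C2 has no hydrogen and C3 has one. Which bonds change, stated exactly?

A: In step 1 C2-H3 forms and C3-H3 breaks. The reacting atoms C3, C6, C2 and H3 form a ring of four atoms at the saddle point.

B: And what molecule does that give?

A: It gives `C/[C:3]([OH:5])=[C:6](\N)[CH:2]=O`. Set it beside the reactant. C2 now holds the former H3 and keeps its double bond to oxygen, which makes it an aldehyde carbon. C6-C2 drops to a single bond, and C3-C6 rises to a double bond. C3 has three neighbours in the product: the methyl carbon, O5 and C6. The stereocentre drawn at C3 in the reactant is gone, and the new double bond is drawn with a defined geometry in its place. The hydroxyl group stands on one carbon of that double bond, the amino group and the formyl group on its neighbour.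

B: How high is the saddle point between these two pictures?

A: The conventions come before the number. All energies here are electronic energies, without zero-point or thermal corrections, at B3LYP-D3/TZVP in the gas phase; a barrier counts from the side before its step, each molecule optimised on its own. The RGD1 data set reports no path followed from any of these saddle points at a DFT level: it tied each to its reaction by a trained classifier; the energies, at B3LYP-D3/TZVP, are the set's; the bond orders and charges, at B3LYP-D3(BJ)/def2-SVP on its geometries, are ours. The data set lists step 1 in the opposite direction: there the side told here as the reactant is listed as the product, and the barrier told here is counted from the data set's own energies of the saddle point and of that side. On that footing the calculation finds a barrier of 49.4 kcal/mol for step 1. Beside it stands a reaction energy of -16.0 kcal/mol for step 1.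

B: What does the four-atom ring look like at the saddle point? How far is H3 from each carbon?

A: The optimised structure has 1.59 Å for C3-H3 and 1.34 Å for C2-H3 at the saddle point of step 1. A word on the scheme before the bond orders: bond orders are Wiberg bond orders in the IAO basis and charges are IAO charges, at B3LYP-D3(BJ)/def2-SVP on the data set's geometries. By that measure the hydrogen is held in C3-H3 with a bond order of 0.34 at the saddle point of step 1 and C2-H3 with a bond order of 0.51. The carbon skeleton shows C6-C2 with a bond order of 1.43 and C3-C6 with a bond order of 1.09.

B: Then on to the second step. What is a label worth once it is carried from one entry into the next?

A: That needs saying with care. One atom, one label, from the first structure to the last: that is our bookkeeping. Among like atoms of a molecule the calculations do not say which one carries a label on.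

B: Understood. What do you propose for `C/C(O)=C(\N)C=O`?

A: O5 is bonded to C3, and C2 is bonded to C6. C3 and C6 are the two carbons of the double bond, neighbours of each other. I propose that the hydroxyl group and the formyl group come off as one molecule. In step 2 C2-O5 forms and C6-C2 and C3-O5 break. The reacting atoms C2, O5, C3 and C6 form a ring of four atoms at this saddle point too.

B: Show me both fragments, and what each carbon holds.

A: The products are `C[C:3]#[C:6]N` and `O=[CH:2][OH:5]`. In the alkyne, C3 and C6 are triply bonded; C3 keeps the methyl group and C6 keeps the amino group, and neither has any other neighbour. In the acid, C2 bears the former H3, its doubly bonded oxygen and the hydroxyl oxygen O5, which is formic acid as drawn. One molecule has become two. From the first structure to the last, by the labels: C2-H3 and C2-O5 are there at the end and were not at the start; C3-H3, C6-C2 and C3-O5 were there at the start and are not at the end.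

B: What does the calculation say on the climb?

A: Computed for it is a barrier of 74.7 kcal/mol for step 2. The two sides differ by a reaction energy of 31.4 kcal/mol for step 2. The back reaction has a reverse barrier of 43.3 kcal/mol for step 2.

B: Where do the three changing bonds stand in the picture at the saddle point?

A: That ring has 1.59 Å for C2-O5 and 1.67 Å for C6-C2 and 2.05 Å for C3-O5 at the saddle point of step 2. Its bond orders come out as C2-O5 with a bond order of 0.68, C6-C2 with a bond order of 0.67 and C3-O5 with a bond order of 0.29. The fourth edge of the ring is C3-C6 with a bond order of 1.92.

B: How does the profile look as a whole when the two steps are laid end to end?

A: A caveat comes before any such number. The numbers do not say that a molecule would take this road: the data set holds each step as an entry of its own, and the joining is ours: one entry's product is the next entry's reactant, and its energies in the two entries agree within 0.05 kcal/mol. With that caveat in place, the chain has the product of step 1 lying 16.0 kcal/mol below the starting molecule.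

B: That side has a saddle point on either hand.

A: On those two: from the product of step 1 the way back is lower than the way on: 65.3 kcal/mol back over step 1's saddle point, 74.7 kcal/mol on over step 2's.

B: Now the top of the chain.

A: The highest point of this chain is the saddle point of step 2, 58.7 kcal/mol above the starting molecule.

B: The bookkeeping behind that height, please.

A: Step 2's barrier, 74.7 kcal/mol, is counted from the product of step 1, which lies 16.0 kcal/mol below the starting molecule: so the saddle point of step 2 lies 58.7 kcal/mol above the starting molecule.

B: Then the alkyne and the acid, the closing side.

A: This chain ends 15.4 kcal/mol above the starting molecule.

B: That leaves the comparison of the two steps.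

A: Step 2 has the largest barrier, 74.7 kcal/mol, which is also the largest rise to any later saddle point: judged by electronic energy, it is the slowest step of this chain.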